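`Fc1ccc(-c2cc[c:1]([N+:5]#[C-:7])cc2)cc1`

A: On the left, ring carbon C1 carries the isocyano group through N5, and C7 stands at the outer end of the triple bond. Para to C1 sits a second ring, which bears a fluorine para to the link. The drawn reaction is `Fc1ccc(-c2cc[c:1]([N+:5]#[C-:7])cc2)cc1>>Fc1ccc(-c2cc[c:1]([C:7]#[N:5])cc2)cc1`.

B: Which bonds change?

A: C1-C7 forms and C1-N5 breaks, so the ring moves from N5 to C7. As drawn, from left to right, this step is a rearrangement of an isocyanide to a nitrile.

B: What would one expect from the structures alone?

A: The forecaster reasoned that the ring's pi system would spread the developing charge at C7 in a bridged structure, so an aryl group should migrate more easily than an alkyl group. The forecaster expected mild help from the second ring and almost nothing from the remote fluorine. The forecaster reasoned that a strong bond to nitrogen would have to be largely broken before the new bond to carbon formed.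

B: And the energy of the step?

A: The forecaster judged that a carbon-nitrogen triple bond beside a carbon-aryl single bond would be a far better arrangement than the formally zwitterionic isocyanide. It thought conjugation of the cyano group with the ring would add a little.

B: How high is the climb, then?

A: Energies are given in electronic energy at ωB97M-V/def2-TZVP//B3LYP-D3(BJ)/def2-SVP in the gas phase, unless something else is named, and a barrier is counted from the reactant at its lowest located minimum. The calculation arrives at a barrier in electronic energy above the reactant at its lowest located minimum at ωB97M-V/def2-TZVP//B3LYP-D3(BJ)/def2-SVP in the gas phase that comes to 37.1 kcal/mol. The blind forecast of 34.0 kcal/mol for the barrier in electronic energy above the reactant at its lowest located minimum at ωB97M-V/def2-TZVP//B3LYP-D3(BJ)/def2-SVP in the gas phase was 3.1 kcal/mol too low.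

B: Does that number depend on the method, with the structures kept?

A: Side by side, the barrier in electronic energy above the reactant at its lowest located minimum in the gas phase, always with the saddle point and the minima on both sides as optimised at B3LYP-D3(BJ)/def2-SVP, comes to 41.9 kcal/mol at B3LYP-D3(BJ)/def2-SVP, 38.8 kcal/mol at B3LYP-D3(BJ)/6-31G(d), 41.0 kcal/mol at PBE0-D3(BJ)/def2-SVP, 38.3 kcal/mol at ωB97X-D/6-311+G(d,p) and 37.1 kcal/mol at ωB97M-V/def2-TZVP.

B: Take the shifts one at a time.

A: In electronic energy in the gas phase, the change from B3LYP-D3(BJ)/def2-SVP to B3LYP-D3(BJ)/6-31G(d)//B3LYP-D3(BJ)/def2-SVP lowers the barrier, counted from the reactant at its lowest located minimum, by 3.2 kcal/mol. Next, in electronic energy in the gas phase, the change from B3LYP-D3(BJ)/def2-SVP to PBE0-D3(BJ)/def2-SVP//B3LYP-D3(BJ)/def2-SVP moves the barrier, counted from the reactant at its lowest located minimum, by 0.9 kcal/mol, which counts as about the same. Finally, in electronic energy in the gas phase, the change from B3LYP-D3(BJ)/def2-SVP to ωB97X-D/6-311+G(d,p)//B3LYP-D3(BJ)/def2-SVP lowers the barrier, counted from the reactant at its lowest located minimum, by 3.6 kcal/mol.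

B: Where does the step lead?

A: It leads to the nitrile, with a reaction energy in electronic energy between the minima at the two ends of the path at ωB97M-V/def2-TZVP//B3LYP-D3(BJ)/def2-SVP in the gas phase that comes to -19.8 kcal/mol. Beside that stands a reaction energy in electronic energy between the minima at the two ends of the path at B3LYP-D3(BJ)/def2-SVP in the gas phase that comes to -19.4 kcal/mol. The third figure is a reaction energy in electronic energy between the separate, relaxed molecules of the two sides at ωB97M-V/def2-TZVP//B3LYP-D3(BJ)/def2-SVP in the gas phase that comes to -19.8 kcal/mol. The blind forecast of -23.0 kcal/mol for the reaction energy in electronic energy between the separate, relaxed molecules of the two sides at ωB97M-V/def2-TZVP//B3LYP-D3(BJ)/def2-SVP in the gas phase was 3.2 kcal/mol too low.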